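In `Fc1ccc([C:1]#[N+:2][O-:5])cc1.C[C:8](Cl)=[CH2:3]>>C[C@@:8]1(Cl)[C:1](c2ccc(F)cc2)=[N:2][O:5][CH2:3]1`, a para-fluorophenyl group sits on C1, the carbon end of the nitrile oxide `[O-:5][N+:2]#[C:1]c1ccc(F)cc1`, and C1, N2 and O5 make up an unbranched chain with O5 at its far end. The alkene `[CH2:3]=[C:8](C)Cl` carries a methyl group and a chlorine atom on C8, and C3 at its other end is a methylene end with two hydrogens. In the nitrile oxide, C1-N2 is drawn as a triple bond, N2 bears a formal positive charge and O5 a formal negative one. In the alkene, C8-C3 is drawn as a double bond.

The product `C[C@:8]1(Cl)[CH2:3][O:5][N:2]=[C:1]1c1ccc(F)cc1` carries no formal charge. Its ring has five atoms: C1, N2, O5, C3 and C8. Reading across the arrow, C1-C8 forms and O5-C3 forms, which makes the step a cycloaddition of three atoms of one partner to two atoms of the other. In the same step C1-N2 drops to a double bond and C8-C3 drops to a single bond, and O5-N2 is drawn single on both sides. No bond breaks.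

Of the two ways of pairing the ends, the reaction as drawn joins the aryl-bearing C1 to the substituted C8, and O5 to the methylene end C3. C8 keeps its methyl group and its chlorine atom and ends with four different groups, which makes it a stereocentre, drawn here in one configuration. C3 ends as a ring methylene between O5 and C8. At the transition state the reacting atoms form a ring of five atoms. How high is the barrier to this saddle point?

Each number in a solvent rests on single points at the gas-phase geometries, in electronic energy at B3LYP-D3(BJ)/def2-SVP, and is set against the gas phase; the barrier is counted from the complex of the two partners; up to 0.5 kcal/mol counts as about the same. The calculation gives the cycloaddition a barrier of 21.0 kcal/mol in the gas phase. In acetonitrile the conductor-like model raises the barrier by 0.1 kcal/mol and SMD raises it by 0.2 kcal/mol: both count as about the same as in the gas phase. In toluene the conductor-like model raises the barrier by 0.1 kcal/mol and SMD raises it by 0.6 kcal/mol: the first counts as about the same as in the gas phase. In the conductor-like model the barrier comes out about the same in acetonitrile and in toluene: 0.0 kcal/mol apart. The fluorine atom stands on the aryl ring para to C1, outside the reacting atoms. The charges are IAO charges. The labelled atoms are C1, N2 and O5 of the nitrile oxide and C8 and C3 of the alkene, and at them C1-C8 and O5-C3 form, C1-N2 drops to a double bond and C8-C3 drops to a single bond. Signs aside, the labelled atoms bear 0.25 e less charge at the transition state than at the reactant end of the path. Of every 100 steps computed alike whose labelled atoms bear over 0.10 e less charge, signs aside, at the transition state, acetonitrile in the conductor-like model lowers the barrier in 31, leaves it about the same in 36 and raises it in 33: this step is one of the 36 with about the same barrier; in SMD acetonitrile leaves this step's barrier about the same.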